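For the step `C=[C:5](C)[C:7](=O)O/[CH:6]=[CH:8]/N>>C=[C:5](C)[C@@H:8](N)[C@@H:6]1O[C:7]1=O`, which bonds change between which atoms, and what does its barrier come to in two kinds of calculation, set beside the other steps of its class?

C7-C6 and C5-C8 have to be made, and C7-C5 has to be broken. Its class: steps of two public data sets, computed anew, in which bonds between the same elements form, break and change their order in the same pattern.

The reactant `C=[C:5](C)[C:7](=O)O/[CH:6]=[CH:8]/N` is an open-chain ester with no ring and no formal charge. On its acid side, C7 is the carbonyl carbon, bearing the carbonyl oxygen, the ester oxygen and C5. C5 is the inner alkene carbon of an isopropenyl group, and it carries a methyl group and a double bond to a methylene end. On its alcohol side, the ester oxygen stands on C6, which bears one hydrogen and a double bond to C8. C8 bears one hydrogen and an amino group.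

The isopropenyl group changes its point of attachment: C7-C5 breaks, and C5-C8 is the new bond that joins the group to the former alkene carbon C8. C7-C6 forms, linking the carbonyl carbon to the carbon that already holds the ester oxygen. The C6-C8 double bond drops to a single bond. At the saddle point the reacting atoms C5, C7, C6 and C8 form a ring of four atoms.

The product `C=[C:5](C)[C@@H:8](N)[C@@H:6]1O[C:7]1=O` is an isomer of the reactant with a new three-membered lactone ring made of C6, C7 and the ester oxygen. C6 now bears C7, and C8 now bears the isopropenyl group beside its amino group, and both are drawn as stereocentres.

Both barriers are electronic energies in the gas phase, counted from the minimum at the reactant end of the path, on geometries from B3LYP-D3(BJ)/def2-SVP. Between M06-2X/def2-TZVP and ωB97M-V/def2-TZVP this step's barrier moves by -0.8 kcal/mol: from 90.5 kcal/mol to 89.7 kcal/mol. In its class, 256 steps computed alike, the same change comes to +0.8 kcal/mol in the median and to between -0.4 kcal/mol and +2.1 kcal/mol in eight of ten: this step lies under the lower end of that span. Add the class's median to a barrier at M06-2X/def2-TZVP: in eight of ten or more of these steps the sum lay within 1.3 kcal/mol of the barrier at ωB97M-V/def2-TZVP; on a next step of the class allow for as much. For this step the sum did not come within the allowance: 91.3 kcal/mol, 1.6 kcal/mol from its barrier at ωB97M-V/def2-TZVP; without the median added the miss is 0.8 kcal/mol; this step is one of the 256 steps counted.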